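Bonds to make and break in `CCOC(=O)[C:9]#[N+:7][O-:1].CC[C:3]#[C:5]C>>CCOC(=O)[c:9]1[n:7][o:1][c:5](C)[c:3]1CC`: C9-C3 and O1-C5 form, and no pair of atoms comes apart completely.

The step drawn here, read from left to right, is a 1,3-dipolar cycloaddition of a nitrile oxide to an alkyne.

Left side, first molecule: the nitrile oxide, a chain of three atoms running C9, N7, O1. C9-N7 is drawn as a triple bond, N7 carries a formal plus and O1 a formal minus. C9 bears an ethyl ester group, attached through its carbonyl carbon. Left side, second molecule: an open-chain alkyne of five carbons with its triple bond at C3-C5. C3 bears an ethyl group, C5 bears a methyl group, and neither alkyne carbon carries a hydrogen.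

Right side: one molecule, an isoxazole with no formal charges. Its five-membered ring runs O1, N7, C9, C3, C5 and closes back on O1. The new bond C9-C3 links the nitrile oxide carbon to the alkyne carbon with the ethyl group, and the new bond O1-C5 links the oxygen to the alkyne carbon with the methyl group. Drawn with localised bonds, the ring has C9-N7 and C3-C5 as double bonds, each of them triple on the left.

The comparison is of electronic energies in the gas phase; by reaction energy is meant the difference between the separate, relaxed molecules of the two sides; only the level of the energy changes: the geometries are those of B3LYP-D3(BJ)/def2-SVP. This step's reaction energy reads -83.8 kcal/mol at B3LYP-D3(BJ)/def2-SVP and -77.5 kcal/mol at B3LYP-D3(BJ)/def2-TZVP; the shift is +6.3 kcal/mol. Over 231 counted steps of this class, the same change of level shifts the reaction energy by +6.5 kcal/mol in the median, by +5.4 kcal/mol to +7.7 kcal/mol in eight of ten; this step is among those counted and lies inside that span. On a further step of the class, the estimate of the reaction energy at B3LYP-D3(BJ)/def2-TZVP is the value at B3LYP-D3(BJ)/def2-SVP plus 6.5 kcal/mol, usually to within 1.2 kcal/mol (how far the span above reaches from its median); such a margin covers the move from one level to the other and says nothing of the error left at the second. On this step: -83.8 kcal/mol plus 6.5 kcal/mol gives -77.3 kcal/mol; at B3LYP-D3(BJ)/def2-TZVP the calculation gives -77.5 kcal/mol, a gap of 0.2 kcal/mol, inside the margin.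

How often such an estimate holds was counted on some computed cases of the class; for further cases it may hold less often.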